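`C1CC([C:8]2=[CH:4][CH2:7][N:1]=[N:3][CH2:6]2)C1>>C1CC([C:8]([CH:4]=[CH2:7])=[CH2:6])C1.[N:3]#[N:1]`

`[CH:4]1=[CH:8][CH2:6][N:3]=[N:1][CH2:7]1>>[CH:4]([CH:8]=[CH2:6])=[CH2:7].[N:3]#[N:1]`

As drawn, from left to right, either reaction is a retro-Diels-Alder loss of dinitrogen from a 3,6-dihydropyridazine to a diene.

Both reactants share a six-membered ring of four carbon atoms and two adjacent nitrogen atoms, with one carbon-carbon double bond and one nitrogen-nitrogen double bond. In the cyclobutyl member and the hydrogen member alike, the ring runs C8, C4, C7, N1, N3, C6 and back to C8, with the double bonds at C8-C4 and N1-N3. C6 and C7 are methylene carbons, each joined to one nitrogen atom. Two bonds break: C6-N3 and C7-N1. N1-N3 rises to a triple bond, and that unit leaves as dinitrogen. C8-C4 drops to a single bond. C6-C8 rises to a double bond, and C4-C7 rises to a double bond, which makes the chain C6, C8, C4, C7 a diene. The one group that is changed stands on C8: the cyclobutyl member has a cyclobutyl group there, attached through one of its ring carbons, and the hydrogen member has a hydrogen atom. C8 has no bond that breaks; it stands next to C6, which loses its bond to N3. The products are dinitrogen in both members, with butadiene from the hydrogen member and butadiene bearing the cyclobutyl group on C8 from the cyclobutyl member.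

No lower barrier is named where the two lie within 1.0 kcal/mol; either member's barrier starts from the reactant at its lowest located minimum; the barriers are given at B3LYP-D3(BJ)/def2-SVP, in the gas phase, all of them; both kinds of energy are computed on one set of geometries, optimised at B3LYP-D3(BJ)/def2-SVP, with the harmonic frequencies from there; for the free energies every molecule counts as an ideal gas at 1 atm and 298.15 K.

For the cyclobutyl member the barrier in electronic energy is 10.6 kcal/mol, for the hydrogen member it is 9.3 kcal/mol, a gap of 1.3 kcal/mol with the hydrogen member as the lower.

The cyclobutyl member comes to a barrier of 8.8 kcal/mol in free energy, the hydrogen member to one of 7.6 kcal/mol: the hydrogen member has the lower barrier, by 1.2 kcal/mol.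

Going from electronic energy to free energy, the barrier of the cyclobutyl member moves by -1.8 kcal/mol, that of the hydrogen member by -1.7 kcal/mol; taken as the hydrogen member's barrier less the cyclobutyl member's, the gap is -1.3 kcal/mol in electronic energy and -1.2 kcal/mol in free energy, a move of 0.1 kcal/mol.

Over 315 counted pairs, made of 253 reactions of this class, by size, the median move is 1.8 kcal/mol for a barrier and 0.4 kcal/mol for a gap, and eight gaps of ten move by 0.7 kcal/mol or less; among the 144 pairs with a called gap in electronic energy the order is the same in free energy for 120, the other way round for none and too close to call for 24; this pair is one of those counted.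

For a further pair of this class, the gap in electronic energy carries over to free energy as it is, within 0.7 kcal/mol in eight cases of ten; the barriers themselves move at least twice as far: 1.8 kcal/mol in the median against 0.4 kcal/mol; none of these numbers says how accurate the harmonic treatment is.

This pair's own move of the gap, 0.1 kcal/mol, lies within the 0.7 kcal/mol that covers eight cases of ten; and the order stands: the lower barrier is the hydrogen member's in electronic energy and in free energy.

How often such an estimate holds was counted on some computed cases of the class; for further cases it may hold less often.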